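What has to be known before anything can be said about this step? The reaction as drawn is `N[NH:1][CH:3]=O.[H]/N=[CH:7]\N>>[H]/N=[C:7](\N)[CH:3]=O.N[NH2:1]`.

The forecaster thought of one concerted exchange: the formyl group would pass from N1 to C7, and H7 would pass from C7 to N1. It reasoned that no intermediate was implied, so N1, C3, C7 and H7 would have to arrange into a ring of four atoms at the transition state. The forecaster judged such a geometry costly. The N1-C3 bond should be expensive to break without prior activation, since the forecaster expected the lone pair of N1 to be shared with the carbonyl. The C7-H7 bond was thought to be strong, and the forecaster expected it to gain little from the migrating carbonyl until very late. The forecaster mistakenly thought that the two nitrogens on C7 should make that carbon somewhat nucleophilic and so help the C3-C7 contact; an amidine carbon is in fact electrophilic. The forecaster reasoned that orbital overlap in a four-center arrangement would be poor. It concluded that the barrier should be of the range typical of thermal sigma-bond exchanges. The forecaster judged the reaction roughly thermoneutral, since N1-C3 and C7-H7 would be traded for C3-C7 and N1-H7. It reasoned that the transition state should sit near the middle of the path. Two lengths were guessed as well, one for the forming C3-C7 bond and one for the breaking C7-H7 bond.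

Now each of these has to be tested, and the test needs names. Which molecule brings which atoms? Partner A is `[H]/N=[CH:7]\N`, which bears H7 and C7, and partner B is `N[NH:1][CH:3]=O`, which bears N1 and C3. Four bonds are in play: C3-C7 and N1-H7 form, and C7-H7 and N1-C3 break.

How high is the climb, and from where is it counted? Barriers are counted from the complex of the two partners; unless something else is named they are given in electronic energy, in the gas phase, at ωB97M-V/def2-TZVP//B3LYP-D3(BJ)/def2-SVP. The calculation arrives at a barrier in electronic energy above the complex of the two partners at ωB97M-V/def2-TZVP//B3LYP-D3(BJ)/def2-SVP in the gas phase that comes to 72.4 kcal/mol. The blind forecast of 60.0 kcal/mol for the barrier in electronic energy above the complex of the two partners at ωB97M-V/def2-TZVP//B3LYP-D3(BJ)/def2-SVP in the gas phase lies 12.4 kcal/mol under the calculated value.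

What of the far end of the path? The step closes with a reaction energy in electronic energy between the minima at the two ends of the path at ωB97M-V/def2-TZVP//B3LYP-D3(BJ)/def2-SVP in the gas phase that comes to 15.5 kcal/mol. At this level and between these minima, the step is more uphill than the roughly thermoneutral reaction that was forecast.

Where is the cost of the climb spent? Partner A needs 79.5 kcal/mol of electronic energy to distort partner A into its transition-state shape at B3LYP-D3(BJ)/def2-SVP in the gas phase. Partner B needs 18.8 kcal/mol of electronic energy to distort partner B into its transition-state shape at B3LYP-D3(BJ)/def2-SVP in the gas phase. Against these stands an electronic interaction energy of -36.0 kcal/mol between the two distorted partners at the transition state at B3LYP-D3(BJ)/def2-SVP in the gas phase.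

Is the structure at the top a true saddle point? It has a single imaginary frequency of 724i cm-1. What moves in that mode? Of the stretching of the four forming and breaking bonds in the imaginary mode, C7-H7 makes up 79%. Of the stretching of the four forming and breaking bonds in the imaginary mode, N1-H7 makes up 17%.

Where do the atoms stand at the top? Take the forming bond between the two carbons, for which the optimised structure has a C3-C7 distance of 2.48 Å at the transition state. The forecast of 2.10 Å for C3-C7 is 0.38 Å shorter than the calculated value.

The next bond to ask about is the one that breaks on partner A, which comes with a C7-H7 distance of 1.10 Å at the reactant end of the path and a C7-H7 distance of 1.74 Å at the transition state. The forecast of 1.40 Å for C7-H7 is 0.34 Å shorter than the calculated value.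

The remaining two sides of the ring show an N1-H7 distance of 1.10 Å and an N1-C3 distance of 1.55 Å.

Lengths alone leave open how the electrons have moved, so two further measures come in here. By bond order is meant the Wiberg bond order in the IAO basis, by charge the IAO charge, at B3LYP-D3(BJ)/def2-SVP. Across the ring, partner B has given up 0.20 e of charge at the transition state, and partner A has taken up 0.20 e of charge at the transition state.

What can be said of each bond in turn? C3-C7 stands at 20% of its change in bond order at the transition state, and N1-C3 stands at 39% of its change in bond order. On the hydrogen's two bonds, N1-H7 stands at 70% of its change in bond order, and C7-H7 stands at 80% of its change in bond order.

Where, then, on the path does the top lie? Taken as a set, the four forming and breaking bonds have made 52% of their change in bond order on average. The blind forecast that the transition state would be central holds: this is a central transition state.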